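In the reaction `CC(C)[C:6]1=[CH:2][CH2:4][S:9](=O)(=O)[CH2:3][CH:10]=[CH:8]1>>CC(C)/[C:6]([CH:2]=[CH2:4])=[CH:8]/[CH:10]=[CH2:3].O=[S:9]=O`, the bonds that have to break are C4-S9 and C3-S9, and the drawing shows no bond forming between atoms that stand apart in the reactant. As drawn, from left to right, this step is a cheletropic loss of sulfur dioxide from a 2,7-dihydrothiepine 1,1-dioxide to a hexa-1,3,5-triene whose middle double bond is cis along the chain. Each of the two breaking bonds runs from S9 to a methylene carbon of the ring. The reactant is a seven-membered ring made of S9 and six carbons, with two oxygens doubly bonded to S9. Going round from S9, C4 is bonded to C2, C2 is double-bonded to C6, C6 is singly bonded to C8, C8 is double-bonded to C10, C10 is bonded to C3, and C3 is bonded back to S9. C6 carries the isopropyl group, while C2, C8 and C10 each carry one hydrogen. Among the carbons, C4-C2 rises to a double bond, C6-C8 rises to a double bond and C10-C3 rises to a double bond, while C2-C6 drops to a single bond and C8-C10 drops to a single bond. The product of this change is an open chain whose ends, C4 and C3, are terminal methylene carbons with no bond to sulfur, and S9 departs with its two oxygens as free sulfur dioxide. The two barriers told here count from the reactant at its lowest located minimum; in this class one molecule passes through the saddle point; all at B3LYP-D3(BJ)/def2-SVP, geometries and harmonic frequencies too, as an ideal gas at 298.15 K and 1 atm. Zero-point energy, thermal enthalpy and entropy all change on the way up; the first two changes, and minus the temperature times the third, make the electronic barrier a free energy of activation. In free energy the barrier of this step reads 17.0 kcal/mol, in electronic energy 21.4 kcal/mol: they differ by the correction, -4.4 kcal/mol. -4.0 kcal/mol is the median correction over 109 of the class's steps, and -4.7 kcal/mol to -3.1 kcal/mol holds four in five of them; the step told here lies inside that range. An estimate for a further step of the class: its electronic barrier with 4.0 kcal/mol taken off, give or take 0.9 kcal/mol; at least four counted steps in five bear that out. On this step the rule predicts 17.4 kcal/mol, the calculation finds 17.0 kcal/mol, 0.4 kcal/mol away, inside the margin. B3LYP-D3(BJ)/def2-SVP puts this step's electronic barrier too low: on the same geometries ωB97M-V/def2-TZVP gives 38.5 kcal/mol.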